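`[cH:3]1[c:6](-[c:2]2[c:1]3ccccc3n([cH:4]2)C)[c:7]([NH2:5])nc2c1ccc(N1CCCCC1)c2`

We begin at the bond C6-C2 of `[cH:3]1[c:6](-[c:2]2[c:1]3ccccc3n([cH:4]2)C)[c:7]([NH2:5])nc2c1ccc(N1CCCCC1)c2`, compound P, which joins an indole with a methyl group on its ring nitrogen to a quinoline with a piperidine ring on its benzo part. The origin of the geometries and energies is OrbMol v2 (a neural network potential). We look first at the atoms flanking this bond, the ones that meet as it turns. Next to the axis of compound P, C3 bears a hydrogen, C7 bears an amino group, C4 bears a hydrogen and C1 belongs to a fused ring.

Beside it on the board we put `c12cccc[c:16]2[c:14](-[c:13]2[c:10]([C@H:11](c3ccc(Cl)cc3Cl)n3cncc3)c[nH][cH:15]2)[cH:9]cc1Cl`, compound Q, where C13-C14 joins a pyrrole to a naphthalene ring system with one chlorine on it. The pyrrole atom C10 holds a carbon that also carries an imidazole ring and a dichlorophenyl ring. Next to the axis of compound Q, C16 belongs to a fused ring, C9 bears a hydrogen, C10 bears a branched alkyl carbon and C15 bears a hydrogen.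

Our third drawing is `C1CC1[c:22]1[c:18](-[c:20]2[c:24]3c(cccc3)[nH][cH:21]2)[c:23](nc(N)n1)[NH2:17]`, compound R, where C18-C20 joins a pyrimidine to an indole whose ring nitrogen keeps its hydrogen. The pyrimidine has a further amino group between its two ring nitrogens, and the carbon on C22 belongs to a cyclopropyl ring. Of the four atoms beside the axis of compound R, C24 belongs to a fused ring, C21 bears a hydrogen, C23 bears an amino group and C22 bears a branched alkyl carbon.

In each the step is a rotation around the bond linking two aromatic rings, by way of the flat form. We now draw each pair of rings edge to edge and pair off the neighbours. In the flat form of compound P C7 lines up with C4, and C3 with C1. Going through the plane brings C10 of compound Q past C9 and C15 past C16. At the top of the barrier C23 of compound R faces C21 and C22 faces C24.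

How do the three barriers rank? Before we touch the energies, we write the angles and contacts beside each drawing, taking compound P first. In the starting form the twist of one ring against the other of compound P is about 45°, at the top of the barrier 9°, in the final form about 45°. Where C7 of compound P passes C4, the nearest approach is H5···H4 at 1.89 Å. Compound Q goes down in the same way. At the top of the barrier the twist about C13-C14 of compound Q comes to 6°; it is about 65° in the starting form and about 70° in the final form. Where C10 of compound Q passes C9, the nearest approach is H11···H9 at 1.86 Å. Compound R completes the column. The angle between the two ring planes of compound R goes from about 65° in the starting form to 12° at the top of the barrier and to about 70° in the final form. Where C23 of compound R passes C21, H17···H21 closes to 2.08 Å at the top of the barrier. One saddle point was computed for each molecule, and others may exist.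

We now move from the geometry column to the energy column. Numbers mean gas-phase electronic energy, measured from the first minimum. We write down a climb of 7.1 kcal/mol to the saddle point for compound P. Beneath it we enter a climb of 13.7 kcal/mol to the saddle point for compound Q. The last line carries a barrier of 20.4 kcal/mol for compound R. A single starting conformer stands behind each barrier.

We also check each pair of end points. End minus start of compound P comes to 0.0 kcal/mol, and the two count as level. The end of compound Q lies at 0.1 kcal/mol against the start, which counts as level. The end minus the start of compound R comes to 0.1 kcal/mol, and the two count as level. The barriers rise in the order compound P, compound Q, compound R.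

We look back over the drawings as a whole: compound P alone has the piperidine ring, compound Q alone has the imidazole and dichlorophenyl rings, and compound R alone has the pyrimidine with its cyclopropyl ring. These molecules differ in more than the groups next to the axis. One last note goes in the corner of the board, beside the source of these figures. The potential was trained to match ωB97M-V with def2-TZVPD.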